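Bonds to make and break, labels as in the drawing: `C[C:1](/[CH:4]=[N:2]/c1ccc(C2OCCO2)cc1)=[N+:5]=[N-:3]>>C[c:1]1[cH:4][n:2](-c2ccc(C3OCCO3)cc2)[n:3][n:5]1`. As drawn, from left to right, this step is a ring closure of an alpha-diazoimine to a 1,2,3-triazole. The one bond to make is N2-N3, and the drawing has none to break.

Reactant first. It is a single molecule, and both ends of the new bond belong to it. C1 carries a methyl group, C4 and the diazo unit, which runs from C1 through N5 to the terminal N3. N5 holds the formal plus charge and N3 the formal minus charge, on neighbouring atoms, and the molecule as a whole is neutral. C4 carries one hydrogen and stands double-bonded to N2, which makes that part an imine. N2 carries a benzene ring. The para position of that benzene ring holds a cyclic acetal: a carbon with one hydrogen and two oxygens, the oxygens joined by a two-carbon bridge.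

Read along the chain and the atoms come in the order N2, C4, C1, N5, N3, so N2-N3 joins the two ends of that chain and closes a ring. As drawn, N2-C4 and C1-N5 each drop to a single bond and C4-C1 rises to a double bond. The new ring in the product has five members, three nitrogens in a row and two carbons. N2 now bears C4, N3 and the benzene ring. N3 now bears N2 and N5, and the formal charges on N3 and N5 are gone.

Both barriers count from the minimum at the reactant end of the path, at B3LYP-D3(BJ)/def2-SVP, with geometries and harmonic frequencies of that level, as an ideal gas at 298.15 K and 1 atm; in this class one molecule passes through the saddle point. To reach a free energy of activation the electronic barrier is corrected for zero-point energy, for thermal enthalpy and, through minus the temperature times its change, for entropy. The electronic barrier of this step, 6.6 kcal/mol, becomes 7.5 kcal/mol in free energy: the correction amounts to +0.9 kcal/mol. +1.7 kcal/mol is the entropy term by itself: translation and nearly all rotation of the single molecule carry through to the saddle point unchanged. Among 38 steps of this class the correction runs from +0.2 kcal/mol to +1.1 kcal/mol in four cases of five, with +0.8 kcal/mol as its median; the step told here lies inside that range. Adding 0.8 kcal/mol to the electronic barrier of each of these steps gave the one in free energy to within 0.6 kcal/mol in at least four cases in five: the margin to keep. For this step the sum is 7.4 kcal/mol, the computed barrier 7.5 kcal/mol: a gap of 0.1 kcal/mol, inside the margin.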